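`O=[C:9]1[CH:7]=[C:4](Oc2ccccc2)[CH2:8]1`

A: The reactant has a four-membered ring with a carbonyl group in it. C9 carries the carbonyl oxygen and is bonded to C7, which bears one hydrogen, and to the methylene carbon C8. The phenoxy group stands on C4, which sits between C7 and C8 and is doubly bonded to C7. The step as drawn is `O=[C:9]1[CH:7]=[C:4](Oc2ccccc2)[CH2:8]1>>O=[C:9]=[CH:7][C:4](Oc1ccccc1)=[CH2:8]`.

B: What changes between the two sides?

A: One bond breaks, C9-C8. C7-C4 drops to a single bond, C4-C8 rises to a double bond, and C9-C7 rises to a double bond. On the right, C9 keeps its oxygen and ends an open chain through C7 and C4. The phenoxy group stays on C4, and C8 is now a methylene end.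

A: The step drawn here, read from left to right, is an electrocyclic ring opening of a cyclobutenone to a vinylketene.

B: Then what do we mean by "the barrier" of this step? From which point is it counted, and does the figure move when the level changes on the same structures? Where does the path end?

A: The convention comes first. Barriers are counted from the reactant at its lowest located minimum; unless something else is named they are given in electronic energy, in the gas phase, at ωB97M-V/def2-TZVP//B3LYP-D3(BJ)/def2-SVP. On that count the step has a barrier above the reactant at its lowest located minimum, in electronic energy at ωB97M-V/def2-TZVP//B3LYP-D3(BJ)/def2-SVP in the gas phase that comes to 26.1 kcal/mol.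

B: The path also has its own minimum at the reactant end. What does a count from that point give?

A: From there the step shows a barrier above the minimum at the reactant end of the path, in electronic energy at ωB97M-V/def2-TZVP//B3LYP-D3(BJ)/def2-SVP in the gas phase that comes to 26.1 kcal/mol.

B: Now keep the geometries and change the energy method. What comes out?

A: Keeping the structures of the saddle point and of the minima on both sides as B3LYP-D3(BJ)/def2-SVP gave them, the barrier in electronic energy above the reactant at its lowest located minimum in the gas phase is 23.2 kcal/mol at B3LYP-D3(BJ)/def2-SVP, 23.8 kcal/mol at B3LYP-D3(BJ)/6-31G(d), 27.5 kcal/mol at M06-2X/6-31G(d), 26.4 kcal/mol at PBE0-D3(BJ)/def2-SVP and 26.1 kcal/mol at ωB97M-V/def2-TZVP.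

B: And how far does each one sit from the level that made the geometries?

A: For a change of basis set alone, going from B3LYP-D3(BJ)/def2-SVP to B3LYP-D3(BJ)/6-31G(d)//B3LYP-D3(BJ)/def2-SVP, in electronic energy in the gas phase, moves the barrier, counted from the reactant at its lowest located minimum, by 0.6 kcal/mol, which counts as about the same. For a change of functional and basis set in one move, going from B3LYP-D3(BJ)/def2-SVP to M06-2X/6-31G(d)//B3LYP-D3(BJ)/def2-SVP, in electronic energy in the gas phase, raises the barrier, counted from the reactant at its lowest located minimum, by 4.3 kcal/mol.

B: And for a change of functional alone?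

A: In that case, going from B3LYP-D3(BJ)/def2-SVP to PBE0-D3(BJ)/def2-SVP//B3LYP-D3(BJ)/def2-SVP, in electronic energy in the gas phase, raises the barrier, counted from the reactant at its lowest located minimum, by 3.2 kcal/mol.

B: Where does the step lead?

A: The step has a reaction energy between the minima at the two ends of the path, in electronic energy at ωB97M-V/def2-TZVP//B3LYP-D3(BJ)/def2-SVP in the gas phase that comes to 3.7 kcal/mol. The path shows a reaction energy between the minima at the two ends of the path, in electronic energy at B3LYP-D3(BJ)/def2-SVP in the gas phase that comes to 1.5 kcal/mol.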